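How far along its path does the saddle point of this step lie, and does the step go with its class?

Let us start at the reactant end of the path, before any bond has begun to change, with the two molecules as they are drawn: `CC(C)/[CH:4]=[S+:1]/[O-:5].C[C:3]#[C:2]c1ccco1>>CC(C)[C@H:4]1[S:1][O:5][C:3](C)=[C:2]1c1ccco1`. As drawn, from left to right, this step is a 1,3-dipolar cycloaddition of a sulfine (a thiocarbonyl oxide) to an alkyne.

Take the sulfine on the left of the arrow. Its reacting atoms run in a chain: C4, S1, O5. C4 carries one hydrogen and an isopropyl group, and it is doubly bonded to S1. S1 carries the formal positive charge and is singly bonded to O5, which carries the formal negative charge. Neither S1 nor O5 bears any other group. The two ends of the chain are C4 and O5.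

Now the alkyne. Its triple bond joins C2 and C3. C3 carries a methyl group. C2 carries a furan ring, attached through the ring carbon next to the ring oxygen. The two alkyne carbons therefore differ, and the drawn product tells us which goes where: C4 is joined to the carbon with the furan ring, and O5 to the carbon with the methyl group.

So two bonds form. C4-C2 links the carbon with the isopropyl group to the carbon with the furan ring, and O5-C3 links the oxygen to the carbon with the methyl group. In the same step C4-S1 drops to a single bond and C2-C3 drops to a double bond. S1-O5 is drawn as a single bond on both sides of the arrow. No bond breaks as drawn, and every atom of the two molecules ends up in the one product.

Walk round the ring of the product: C4, S1, O5, C3, C2 and back to C4, a five-membered ring with sulfur and oxygen side by side. It is drawn without formal charges. The double bond between C2 and C3 lies inside it, with the methyl group on C3 and the furan ring on C2. C4 keeps its hydrogen and its isopropyl group, and it now bears four different substituents, drawn with one configuration. At the saddle point C4, C2, C3, O5 and S1 form a ring of five atoms.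

Energies are electronic, at B3LYP-D3(BJ)/def2-SVP in the gas phase, counted from the complex of the two partners; how far a bond has come means the share made of its change in Wiberg bond order between the path's two ends. 20.3 kcal/mol is the barrier, -56.5 kcal/mol the reaction energy. The saddle point has C4-C2 at 2.30 Å (bond order 0.30) and O5-C3 at 2.06 Å (bond order 0.33). 30%: so far, on the mean, the two forming bonds have come at the saddle point; over 405 steps of the class, computed alike, the median is 30%, and the middle eight tenths run from 28% to 31%: this step lies at that median. Up to a reaction energy of -57.5 kcal/mol, their median, these steps make up the more downhill half, with saddle points at a median of 29%; the other half at 30%: within a point of each other: in this class the two halves do not part; this step is of the less downhill half. Beside two other classes computed alike, from the most downhill on, each with its median reaction energy and the median of how far the bonds have come at its saddle points: this step's own class, 405 steps: -57.5 kcal/mol, 30%; 32 steps of the kind a cycloreversion of a primary ozonide to a carbonyl oxide and a carbonyl compound: -10.1 kcal/mol, 54%; 210 steps of the kind an electrocyclic ring opening of a cyclobutene: -9.5 kcal/mol, 45%. On a next step of this step's class allow for 2 points to either side of the class's median: eight of ten or more of its steps lie within that. Oxidised sulfur needs a larger basis than def2-SVP. On the same geometries the more reliable ωB97M-V/def2-TZVP gives this step a barrier of 27.2 kcal/mol and a reaction energy of -47.7 kcal/mol. At ωB97M-V/def2-TZVP the median reaction energy for this step's class would be about -50 kcal/mol in place of -57.5 kcal/mol.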